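What does this step do to its one molecule, and how far is its barrier corrected?

Start with the groups on the reacting atoms in the drawing, `C[CH:6]([OH:4])[N:2](N)[CH:7]=O>>C/[CH:6]=[N:2]/N.O=[CH:7][OH:4]`: C6 carries a methyl group, a hydroxyl group and one hydrogen, and N2 carries an amino group and the formyl group whose carbon is C7.

The bonds that change in this step: a carbon-oxygen bond forms, a carbon-nitrogen bond breaks, a carbon-oxygen bond breaks and a carbon-nitrogen single bond becomes a double bond; the members of its class, steps that start from one molecule, drawn from two public data sets and recomputed here, share this pattern.

In the steps of one class the same bonds change and the same ones share an atom; the members have at most 10 non-hydrogen atoms.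

The reactant is one open-chain molecule and holds no ring. Its nitrogen N2 has three bonds, to C6, to C7 and to the amino nitrogen, and it bears no hydrogen. C7 bears a carbonyl oxygen and a hydrogen. O4 is the oxygen of the hydroxyl group on C6, and the chain O4, C6, N2, C7 links it to the formyl carbon. These four are the reacting atoms, and at the saddle point they form a ring of four atoms. C7-O4 forms, which gives the formyl carbon a second oxygen. N2-C7 breaks, which parts the formyl carbon from the nitrogen. C6-O4 breaks, which takes the hydroxyl group off C6. In the same step C6-N2 rises to a double bond. Two molecules stand on the product side: formic acid, with O4 as its hydroxyl oxygen on C7, and the hydrazone of acetaldehyde, whose new carbon-nitrogen double bond joins C6, now bearing a methyl group and a hydrogen, to N2.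

In this class one molecule passes through the saddle point; level, geometries and harmonic frequencies: B3LYP-D3(BJ)/def2-SVP; an ideal gas, 298.15 K, 1 atm; barriers count from the minimum at the reactant end of the path. To the electronic barrier are added the changes in zero-point energy and thermal enthalpy and the entropy term, which is minus the temperature times the change in entropy. A correction of -1.1 kcal/mol leads from this step's barrier of 57.3 kcal/mol in electronic energy to 56.2 kcal/mol in free energy. 134 of this class's steps give a median correction of -2.9 kcal/mol; their middle four fifths span -4.4 kcal/mol to -1.5 kcal/mol; the step told here lies over that range. The rule to carry over: electronic barrier less 2.9 kcal/mol gives the barrier in free energy, within 1.5 kcal/mol for at least four in five counted steps. For this step the median correction gives 54.4 kcal/mol, the computed barrier 56.2 kcal/mol: a gap of 1.8 kcal/mol, outside the margin.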